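The acetoxymethyl member: `COC(=O)[C:2]1=[C:3](COC(C)=O)[N:1](C)[C:8](=[O:5])[C:9]1=[O:7]>>COC(=O)[C:2](/[C:3](COC(C)=O)=[N:1]/C)=[C:9]=[O:7].[C-:8]#[O+:5]`

The trifluoromethyl member: `COC(=O)[C:2]1=[C:3](C(F)(F)F)[N:1](C)[C:8](=[O:5])[C:9]1=O>>COC(=O)[C:2](/[C:3](C(F)(F)F)=[N:1]/C)=[C:9]=O.[C-:8]#[O+:5]`

Each of the two reactions drawn here, read from left to right, is a loss of carbon monoxide from a pyrrole-2,3-dione to an imidoylketene.

The single change between the two: C3 carries an acetoxymethyl group in the acetoxymethyl member and a trifluoromethyl group in the trifluoromethyl member. All the other atoms are common to both. Each reactant is a five-membered ring holding one nitrogen and two neighbouring carbonyl groups. The ring runs N1, C8, C9, C2, C3 and back to N1. N1 carries a methyl group, C2 carries a methyl ester group, and a double bond joins C2 and C3. C8 carries O5 as its carbonyl oxygen; C9 carries the other carbonyl oxygen, labelled O7 in the acetoxymethyl member.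

Two bonds break in each reaction, N1-C8 and C8-C9, and none forms as drawn. In the drawn product, N1-C3 rises to a double bond, C2-C3 drops to a single bond, C9-C2 rises to a double bond, and C8-O5 rises to a triple bond. The changed group sits on C3, an atom with neither breaking bond on it. C3 is directly bonded to N1, one end of the breaking N1-C8 bond, and it is an end of both N1-C3 and C2-C3.

Each member gives two products. C8 and O5 leave as carbon monoxide. The other four ring atoms open into a chain, the imidoylketene, with the imine at N1 and C3 and the ketene at C2 and C9; the methyl ester group stays on C2 and the changed group stays on C3.

For either member a barrier is the height above the reactant at its lowest located minimum; both media use one set of geometries, optimised in the gas phase; all barriers here are electronic energies from one level, B3LYP-D3(BJ)/def2-SVP; no lower barrier is named where the two lie within 1.0 kcal/mol.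

In the gas phase one finds a barrier of 45.2 kcal/mol for the acetoxymethyl member and of 43.3 kcal/mol for the trifluoromethyl member; between the two lies a gap of 1.9 kcal/mol, the trifluoromethyl member being the lower.

In a conductor-like polarizable continuum model of toluene the barrier is 48.1 kcal/mol for the acetoxymethyl member and 45.3 kcal/mol for the trifluoromethyl member: the two lie 2.8 kcal/mol apart, and the trifluoromethyl member has the lower barrier.

The acetoxymethyl member's barrier moves by +2.9 kcal/mol from the gas phase to the conductor-like model of toluene, the trifluoromethyl member's by +2.0 kcal/mol; with its sign, as the trifluoromethyl member's barrier less the acetoxymethyl member's, the gap reads -1.9 kcal/mol and then -2.8 kcal/mol: a move of 0.9 kcal/mol.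

With 218 pairs of 155 reactions of this class counted, the median size of a barrier's move is 2.7 kcal/mol, that of a gap's move 0.3 kcal/mol; 0.8 kcal/mol or less is the move of eight gaps in ten; among the 152 pairs with a called gap in the gas phase the order is the same in the conductor-like model of toluene for 147, the other way round for none and too close to call for 5; this pair is one of those counted.

Turning to a further pair of the class, the gap in the gas phase stands for the gap in the conductor-like model of toluene, give or take 0.8 kcal/mol in eight cases of ten; against a gap's 0.3 kcal/mol, a barrier's own median move is 2.7 kcal/mol: twice as much or more; these numbers are on the change of medium alone, not on how true the continuum model is.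

This pair's gap moves by 0.9 kcal/mol, beyond the allowance of 0.8 kcal/mol; the trifluoromethyl member has the lower barrier in the gas phase and in the conductor-like model of toluene alike: the order holds.

How often such an estimate holds was counted on some computed cases of the class; for further cases it may hold less often.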